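Which bonds have to be made and broken in `C[C@]1(C2CC2)C[C@H:1]2[N:4]=[N:6][C@:8]1(C)[N:2]=[N:5]2>>C[C@]1(C2CC2)C[CH:1]=[N:4][N:6]=[C:8]1C.[N:5]#[N:2]`, and how is the barrier of this step corrected?

As drawn, from left to right, this step is a retro-Diels-Alder loss of dinitrogen from the bridged adduct of an azine and an alkene or allene.

C8-N2 and N5-C1 are the two bonds that have to break, and no pair of atoms that stood apart in the reactant becomes bonded. The reactant is a bicycle with bridgeheads C1 and C8, C1 bearing a hydrogen and C8 a methyl group. Three bridges of two atoms each join them: N4 and N6 with a double bond between them, N2 and N5 with another, and a methylene on C1 linked to a quaternary carbon on C8 that bears a methyl and a cyclopropyl group. Loss of the bridge of N2 and N5 gives dinitrogen, in which N2-N5 rises to a triple bond. The other product is a six-membered ring. In it, C1-N4 and C8-N6 each rise to a double bond, and N4-N6 between them drops to a single bond. C1 now bears its hydrogen and the methylene, and C8 its methyl group and the quaternary carbon.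

The class here is one where one molecule passes through the saddle point; the barriers stand above the reactant at its lowest located minimum, and B3LYP-D3(BJ)/def2-SVP, gas phase, supplied energies, geometries and harmonic frequencies. To the electronic barrier is added the change in zero-point energy, the energy that a molecule's vibrations keep even at absolute zero. This step's correction, -1.8 kcal/mol, is the barrier with zero-point energy, 8.1 kcal/mol, less the electronic barrier, 9.9 kcal/mol. The median of the corrections over 562 counted steps of this class is -1.9 kcal/mol; between -2.0 kcal/mol and -1.7 kcal/mol lie four of five; the step told here lies inside that range. On a further step of the class take 1.9 kcal/mol off the electronic barrier and keep a margin of 0.2 kcal/mol: that held in at least four of five counted steps. Here: 9.9 kcal/mol less 1.9 kcal/mol leaves 8.0 kcal/mol, against 8.1 kcal/mol computed: 0.1 kcal/mol apart, inside the margin.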